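`N#C[CH2:2][CH:9](O)[C-:6]=[NH2+:7]`

The bonds of this step change within a ring of three atoms at the saddle point, made up of C2, C6 and C9. In the reactant `N#C[CH2:2][CH:9](O)[C-:6]=[NH2+:7]`, the methylene carbon C2 carries the cyano group and is bonded to C9, the carbon that holds the hydroxyl group. C9 in turn is bonded to C6, drawn with a negative formal charge and a double bond to the positively charged nitrogen N7. In the product `N#C[CH2:2]/[C:6]([NH2:7])=[CH:9]/O`, the methylene carbon is attached to C6. The migration therefore reads as follows: C2-C6 forms, C2-C9 breaks. In the same step C6-C9 rises to a double bond and C6-N7 drops to a single bond, which leaves an amino group on C6 and removes both formal charges from the drawing.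

The saddle point and the minima on either side of it were optimised at B3LYP-D3(BJ)/def2-SVP; the other two levels discussed below are single points on those structures. Two questions are open. How high is the barrier to this shift of a carbon group at the level of the geometries? By how much does that number move when the level changes?

A convention is needed at this point: what follows is electronic energy at B3LYP-D3(BJ)/def2-SVP in the gas phase wherever nothing else is named, with each barrier counted from the minimum at the reactant end of the path. For the migration the calculation finds a barrier of 36.0 kcal/mol in electronic energy above the minimum at the reactant end of the path at B3LYP-D3(BJ)/def2-SVP in the gas phase. The accompanying change between the end points is a -34.8 kcal/mol reaction energy in electronic energy between the minima at the two ends of the path at B3LYP-D3(BJ)/def2-SVP in the gas phase.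

Turning to the next level, the same step has a barrier of 38.8 kcal/mol in electronic energy above the minimum at the reactant end of the path at M06-2X/def2-TZVP//B3LYP-D3(BJ)/def2-SVP in the gas phase. As for the difference, set against B3LYP-D3(BJ)/def2-SVP, M06-2X/def2-TZVP//B3LYP-D3(BJ)/def2-SVP raises the barrier, counted from the minimum at the reactant end of the path, by 2.8 kcal/mol, both in electronic energy in the gas phase. Here the two ends of the path are separated by a -32.8 kcal/mol reaction energy in electronic energy between the minima at the two ends of the path at M06-2X/def2-TZVP//B3LYP-D3(BJ)/def2-SVP in the gas phase.

The remaining level assigns the step a barrier of 39.8 kcal/mol in electronic energy above the minimum at the reactant end of the path at ωB97M-V/def2-TZVP//B3LYP-D3(BJ)/def2-SVP in the gas phase. Its end points are related by a -31.2 kcal/mol reaction energy in electronic energy between the minima at the two ends of the path at ωB97M-V/def2-TZVP//B3LYP-D3(BJ)/def2-SVP in the gas phase. For this one saddle point, set against B3LYP-D3(BJ)/def2-SVP, ωB97M-V/def2-TZVP//B3LYP-D3(BJ)/def2-SVP raises the barrier, counted from the minimum at the reactant end of the path, by 3.9 kcal/mol, both in electronic energy in the gas phase.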